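On seeing the two structures, the forecaster thought of a hydrogen hopping across three atoms. The starting material is `[H]/N=C/C(N)=N/N`, and with the labels on it reads `[H]/N=[CH:3]/[C:4](=[N:8]/N)[NH2:1]`. H3 sits on the imine carbon C3. Next to C3 is C4, which carries the amino nitrogen N1 and is doubly bonded to N8, and N8 bears a further amino group. In the product `N=[C:3]=[C:4]([NH2:1])[NH:8]N` the hydrogen stands on N8, C4-N8 has dropped to a single bond, and C3 is left with two double bonds, one to its own nitrogen and one to C4. So C3-H3 breaks and N8-H3 forms, and the reacting atoms C3, C4, N8 and H3 make a ring of four atoms at the transition state.

The forecaster reasoned that a shift through so tight a ring should be costly, since the hydrogen would have to bridge two atoms that are not bonded to each other. It expected poor overlap at the top of the climb. The lone pair on N8 was thought to be a fair landing place for a proton-like hydrogen, and the forecaster expected this to take something off the cost of a shift from carbon to carbon. The neighbouring nitrogen groups should, in the forecaster's view, help only slightly by feeding electron density into the new cumulated system. The forecaster judged the product to be poorer in energy than the conjugated starting material, so it expected the transition state to be late. From that it inferred that the bond from C3 to the hydrogen should be stretched beyond its normal length at the top, and that the bond from N8 to the hydrogen should be largely made. It also guessed that the distance to nitrogen would be the shorter of the two, since it thought a finished bond from nitrogen to hydrogen is itself the shorter one.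

Now to the optimised saddle point, starting with its geometry. The new bond appears as N8-H3 at 1.25 Å at the transition state, on its way to N8-H3 at 1.03 Å at the product end of the path. For this distance, the blind forecast of 1.33 Å for N8-H3 at the transition state is 0.08 Å longer than the calculated value and counts as a hit. The old bond starts as C3-H3 at 1.10 Å at the reactant end of the path, and the saddle point has C3-H3 at 1.62 Å at the transition state. The forecast of 1.40 Å for C3-H3 is 0.22 Å shorter than the calculated value. The motion over the top carries a single imaginary frequency of 1385i cm-1.

How much bonding is left in these contacts? A word on definitions comes here: the charges are IAO charges and the bond orders are of Wiberg's kind, in the IAO basis, at B3LYP-D3(BJ)/def2-SVP. The calculation finds N8-H3 with a bond order of 0.49 at the transition state and C3-H3 with a bond order of 0.37. Measured against the end points, N8-H3 has covered 59% of the way to its product bond order, and C3-H3 has covered 63% of the way to its product bond order. The amino group on C4 is drawn with a single bond on both sides of the arrow, and the computed structure shows C4-N1 with a bond order of 1.35. Where along the way does the saddle point lie? The blind forecast that the transition state would be late holds: the saddle point is late.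

What remains is the height of the climb. For the energies, the level is M06-2X/def2-TZVP//B3LYP-D3(BJ)/def2-SVP in the gas phase and the energies are given in electronic energy, unless something else is named; a barrier is counted from the minimum at the reactant end of the path. The hydrogen shift comes out with a barrier of 63.6 kcal/mol in electronic energy above the minimum at the reactant end of the path at M06-2X/def2-TZVP//B3LYP-D3(BJ)/def2-SVP in the gas phase. Against this number, the blind forecast of 68.0 kcal/mol for the barrier in electronic energy above the minimum at the reactant end of the path at M06-2X/def2-TZVP//B3LYP-D3(BJ)/def2-SVP in the gas phase lies 4.4 kcal/mol over the calculated value.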